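How far have the two new bonds come when the diazo compound and the alkene reach the saddle point of their path?

Begin with the bonds to be made and broken in `[CH2:5]=[N+:1]=[N-:4].CC(=O)N[C:6](C)=[CH2:3]>>CC(=O)N[C@@:6]1(C)[CH2:5][N:1]=[N:4][CH2:3]1`: C5-C6 and N4-C3 have to be made, and no bond has to come apart entirely. As drawn, from left to right, this step is a 1,3-dipolar cycloaddition of a diazo compound to an alkene.

Now take the molecules one at a time. The diazo compound `[CH2:5]=[N+:1]=[N-:4]` is diazomethane, a chain of three heavy atoms: C5, N1 and N4. C5 is a methylene end with two hydrogens, doubly bonded to N1. N1, in the middle of the chain, carries the formal positive charge, and N4, at the other end, carries the formal negative charge.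

The alkene `[CH2:3]=[C:6](C)NC(C)=O` has its double bond between C6 and C3. C3 is a methylene end with two hydrogens and no other group. C6 has no hydrogen of its own: it bears a methyl group and the nitrogen of an acetamide group, and that nitrogen holds one hydrogen and an acetyl group. The amide nitrogen therefore stands directly on a reacting carbon, and the methyl group stands on the same carbon.

The product, `CC(=O)N[C@@:6]1(C)[CH2:5][N:1]=[N:4][CH2:3]1`, is a ring of five atoms: C6, C5, N1, N4 and C3. Each new bond joins one end of the diazo chain to one end of the alkene. C5, the carbon of the diazo compound, forms its new bond to C6, the carbon with the two groups. N4, the end nitrogen, forms its new bond to C3, the methylene end of the alkene. C5-N1 drops to a single bond, and C6-C3 drops to a single bond. The two nitrogens are drawn with a double bond between them in the reactant and again in the product, and the formal charges are gone from the drawing of the product. C6 stands in the ring between the two methylene carbons, still bearing its methyl group and its acetamide group. Those two groups have no bond on the list of bonds that change. At the saddle point the reacting atoms form a ring of five atoms: C5, C6, C3, N4 and N1.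

A bond's progress is the share made of its change in Wiberg bond order from end to end of the path; the energies, electronic, in the gas phase, at B3LYP-D3(BJ)/def2-SVP, count from the complex of the two partners. 21.9 kcal/mol up to the saddle point, -22.0 kcal/mol from end to end of the path. The saddle point in numbers: C5-C6 2.22 Å (bond order 0.36) and N4-C3 2.27 Å (bond order 0.32). On the mean the two forming bonds have come 35% of their way at the saddle point; the 657 steps of its class computed alike show a median of 34%, eight of ten between 27% and 39%: this step lies inside that span. Halved at the median of their reaction energies, -23.3 kcal/mol, these steps show a median of 32% at the saddle points of the more downhill half and of 37% in the other half: in this class the bonds have come less far at the saddle points of the more downhill steps; this step is of the less downhill half. Its class beside two others computed alike, in the order of their median reaction energies; each gives that median and the median of how far the bonds have come at the saddle points: 166 steps of the kind a 1,3-dipolar cycloaddition of a nitrile ylide to an alkene: -61.9 kcal/mol, 23%; this step's own class, 657 steps: -23.3 kcal/mol, 34%; 34 steps of the kind a [2+2] cycloreversion of a beta-lactam to an alkene and an isocyanate: +13.8 kcal/mol, 66%. On a next step of this step's class allow for 7 points to either side of the class's median: eight of ten or more of its steps lie within that; less far the more downhill that next step is. B3LYP-D3(BJ)/def2-SVP puts this step's reaction energy too high: on the same geometries ωB97M-V/def2-TZVP gives -31.2 kcal/mol. At ωB97M-V/def2-TZVP the median reaction energy for this step's class would be about -31 kcal/mol in place of -23.3 kcal/mol. At ωB97M-V/def2-TZVP the median reaction energy for the 1,3-dipolar cycloaddition of a nitrile ylide to an alkene would be about -70 kcal/mol in place of -61.9 kcal/mol.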